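`CC/[N:8]=[C:6](\C)[N:9](COC)[C:7](C)=O`

Let us start with what sits where on the board. N9 carries three groups: the methoxymethyl group, the acetyl group whose carbonyl carbon is C7, and the amidine carbon C6. C6 bears a methyl group and is drawn double to N8, and N8 bears an ethyl group. Here is the step as we draw it: `CC/[N:8]=[C:6](\C)[N:9](COC)[C:7](C)=O>>CC[N:8](/[C:6](C)=[N:9]/COC)[C:7](C)=O`. The step drawn here, read from left to right, is a 1,3-shift of an acyl group between the two nitrogens of an amidine. Reading the two sides against each other, C7-N8 forms and C7-N9 breaks. N9-C6 rises to a double bond and C6-N8 drops to a single bond.

Here is what a forecaster expected from these drawings alone. The forecaster reasoned that the two nitrogens would be electronically almost equivalent. The two ends should then lie close in energy, and the transition state should sit near the middle of the path. The forecaster pictured N8 as a nucleophile attacking the electrophilic carbon C7. An acyl transfer was thought to run through an addition-like phase and then an elimination-like phase. C7-N8 would therefore change before C7-N9, and the path should show two stages with a single saddle point. The forecaster argued that a true tetrahedral intermediate would be unlikely to be a minimum. The forecaster reasoned that the cyclic crossing and the loss of amidine conjugation would set the barrier, and that the nucleophilic nitrogen would offset part of it.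

Let us turn to the calculation: energies are given in electronic energy at B3LYP-D3(BJ)/def2-SVP in the gas phase, unless something else is named, and a barrier is counted from the minimum at the reactant end of the path. For the bonds, bond orders are Wiberg bond orders in the IAO basis. We keep our eyes on C7-N8 and C7-N9. At 25% of the stretch of the path in which the bonds change the electronic energy at B3LYP-D3(BJ)/def2-SVP in the gas phase is 12.6 kcal/mol above the minimum at the reactant end of the path, with C7-N8 at 2.43 Å (bond order 0.05), C7-N9 at 1.47 Å (0.90).

Where does the transition state lie? The transition state lies at 52% of the stretch of the path in which the bonds change. The blind forecast that the transition state would be central holds: judged by how far the bond changes have come at the transition state, 49% on average (under 40% early, over 60% late), the transition state is central; the per cent of the stretch says where it lies on the way, which is another measure.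

How high is the climb? The calculation gives a 31.3 kcal/mol barrier in electronic energy above the minimum at the reactant end of the path at ωB97M-V/def2-TZVP//B3LYP-D3(BJ)/def2-SVP in the gas phase. Beside it stands a 30.2 kcal/mol barrier in electronic energy above the minimum at the reactant end of the path at B3LYP-D3(BJ)/def2-SVP in the gas phase. The blind forecast of 28.0 kcal/mol for the barrier in electronic energy above the minimum at the reactant end of the path at B3LYP-D3(BJ)/def2-SVP in the gas phase lies 2.2 kcal/mol under the calculated value.

Do C7-N8 and C7-N9 change one after the other? The blind forecast that C7-N8 would change before C7-N9 along the path does not hold: along the path C7-N8 and C7-N9 change together. We can put a mark on the path for each of the two bonds. C7-N8 reaches half of its change at 52% of the stretch of the path in which the bonds change, and C7-N9 reaches half of its change at 53% of that stretch. At the transition state, C7-N8 and C7-N9 are about equally far along.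

And the shape of the path? The blind forecast that the path would run in two stages does not hold: the path runs in one stage.

Now C7-N8 and C7-N9 again. At 100% of the stretch of the path in which the bonds change the electronic energy at B3LYP-D3(BJ)/def2-SVP in the gas phase is 6.7 kcal/mol above the minimum at the reactant end of the path, with C7-N8 at 1.43 Å (bond order 1.01), C7-N9 at 2.62 Å (0.03). At 100% of that stretch the path is not yet at its end: the energy there lies 5.0 kcal/mol above the minimum at the product end of the path. We close on a reaction energy in electronic energy between the minima at the two ends of the path at B3LYP-D3(BJ)/def2-SVP in the gas phase that comes to 1.7 kcal/mol.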